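`c12c(ccc(Oc3cc4c(cccc4)cc3)c2)[nH]c([n:4]1)S[CH2:6][C:7](=[O:2])[NH:8][c:5]1onc([cH:3]1)C`

The part that moves is the bond C7-N8, the amide link in `c12c(ccc(Oc3cc4c(cccc4)cc3)c2)[nH]c([n:4]1)S[CH2:6][C:7](=[O:2])[NH:8][c:5]1onc([cH:3]1)C`. No bond forms or breaks: this is a rotation about the carbon-nitrogen bond of an N-aryl amide. Atom C7 is the carbonyl carbon: it holds the oxygen O2 and the methylene carbon C6, and C6 leads through a sulfur atom to a benzimidazole ring, whose benzene part carries a naphthyloxy group. Atom N8 holds H8 and C5, and C5 belongs to an isoxazole ring with a methyl group, where it sits between the ring oxygen and the ring carbon C3. The ring nitrogen N4 of the benzimidazole carries no hydrogen and lies along the chain that starts at C6. The source of both energies and geometries is a neural network potential named OrbMol v2.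

The drawing leaves several things open. Which group on N8 faces O2 at each end of the turn, and how do the torsions run on the way? Does the axis stretch when the carbonyl leaves the plane of the nitrogen, and does N8 stay flat? Does H8 stay near N4, or does the turn carry it away? Do the isoxazole ring and the chain on C7 hold still? What does the climb cost, and where does the final form lie?

Begin with the sides of the carbonyl. The side of O2 is held by C5 at the start and by H8 at the end. The torsions trace this exchange. At the transition state the torsion angle O2-C7-N8-H8 comes to 62°; it is about 170° at the start and about 10° at the end. At the start the dihedral angle O2-C7-N8-C5 is about 5°, at the transition state -73°, at the end about 180°. At the saddle point both groups on N8 lean toward O2, one on each face of the carbonyl plane.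

Next comes the axis itself. C7-N8 goes from 1.37 Å at the start to 1.45 Å at the saddle and to 1.38 Å at the end. The angle sum at N8 goes from 358° at the start to about 345° at the saddle point and to 359° at the end. The other bonds at C7 read as follows. C7-O2 passes from 1.21 Å through 1.19 Å at the transition state to 1.21 Å. C7-C6 stays at 1.52 Å throughout.

Now take H8 and its partner across the chain. The distance H8···N4 reads 3.0 Å in the transition structure, against 1.9 Å at the start and 4.0 Å at the end. Turn then to the isoxazole ring. The departure from flat about C5-N8 goes from about 10° at the start to about 15° at the transition state and to about 30° at the end. A turn about C5-N8 comes with the motion. The group joined through C7-C6 turns as well.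

The energies come last. Gas-phase electronic energy is meant, measured from the starting minimum. The path takes a climb of 21.5 kcal/mol to the saddle point. One initial conformer lies behind the barrier. The turn then leaves a barrier of 12.1 kcal/mol for the way back. The potential mimics ωB97M-V with def2-TZVPD. Counted from the start, the final form is 9.4 kcal/mol higher. Only one of the two paths over the top was calculated.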